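Two dienes differ here in one group and in nothing else. The methylthio member is `C=C/C=C/SC` and the acetyl member is `C=C/C=C/C(C)=O`; each meets the aldehyde `O=Cc1ncco1`. As drawn for the methylthio member, the reaction is `CS/[CH:4]=[CH:3]/[CH:5]=[CH2:7].c1coc([CH:8]=[O:1])n1>>CS[C@@H:4]1[CH:3]=[CH:5][CH2:7][C@@H:8](c2ncco2)[O:1]1`. In both dienes the varied group stands on C4, at one end of the four-carbon chain C4, C3, C5, C7, and the other end, C7, is a bare methylene. On the aldehyde, C8 carries the five-membered ring and O1 is the carbonyl oxygen. Two bonds form, C7-C8 and C4-O1, and a six-membered ring closes. The varied group sits directly on an atom that gains a bond.

What does exchanging methylthio for acetyl at that atom do to the barrier? Does the bond at C4 respond at the transition state, does the bond at C7 respond too, and where does the step end?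

For the energies, here the level is ωB97M-V/def2-TZVP//B3LYP-D3(BJ)/def2-SVP in the gas phase, energies are told in electronic energy and a barrier is measured from the separated molecules, save where something else is named. The members are compared by their exo transition states, and the endo ones are left out. Across the pair, from the methylthio member to the acetyl member the barrier in electronic energy above the separated molecules at ωB97M-V/def2-TZVP//B3LYP-D3(BJ)/def2-SVP in the gas phase goes up by 6.2 kcal/mol, from 18.0 kcal/mol to 24.2 kcal/mol.

Now the transition state of each member, taken bond by bond. The bond to ask about is the one on the carbon that carries the varied group, C4-O1. At the saddle points, C4-O1 at the transition state of the methylthio member, 2.04 Å, is longer than that bond at the transition state of the acetyl member, 1.96 Å. Then comes the bond at the other end of the diene, C7-C8, between the methylene end and C8. C7-C8 at the transition state of the methylthio member, 2.05 Å, is shorter than that bond at the transition state of the acetyl member, 2.10 Å.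

The bond orders are of Wiberg's kind, in the IAO basis, at B3LYP-D3(BJ)/def2-SVP. How much of the change have the two forming bonds made? The mean share of their change in bond order that the two forming bonds have made at the transition state of the methylthio member, 42%, and that at the transition state of the acetyl member, 44%, are about the same. How evenly do they share it? The synchronicity at the transition state of the acetyl member, 0.96, is larger than that at the transition state of the methylthio member, 0.82. Where on the path does the saddle point stand? The transition state is central in both members.

The step ends at the ring compounds `CS[C@@H]1C=CC[C@@H](c2ncco2)O1` and `CC(=O)[C@H]1C=CC[C@H](c2ncco2)O1`, in that order of members. For the whole step, the reaction energy in electronic energy between the separate, relaxed molecules of the two sides at ωB97M-V/def2-TZVP//B3LYP-D3(BJ)/def2-SVP in the gas phase for the methylthio member, -31.1 kcal/mol, is lower than that for the acetyl member, -26.0 kcal/mol.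

Does the C4-O1 distance at the transition state go along with the barrier in this pair?

In this pair the lower barrier in electronic energy above the separated molecules at ωB97M-V/def2-TZVP//B3LYP-D3(BJ)/def2-SVP in the gas phase goes with the longer C4-O1 distance at the transition state.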